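How close does a forecast made from the structures alone come to the calculated transition state of this step?

The forecaster had the drawn reaction in front of it: `C[C:5]#[N+:7][CH2-:3].CS/[CH:4]=[CH:2]/C>>CS[C@H:4]1[C:5](C)=[N:7][CH2:3][C@@H:2]1C`. It could see the level, the medium and which bonds change, and it could see no number of the calculation. Let us read the drawing the same way, before anything else.

As drawn, from left to right, this step is a 1,3-dipolar cycloaddition of a nitrile ylide to an alkene.

Partner A is `[CH2-:3][N+:7]#[C:5]C`, which bears C3, C5 and N7, and partner B is `C/[CH:2]=[CH:4]/SC`, which bears C2 and C4. C3 is the methylene end of partner A, C5 carries a methyl group, and N7 lies between them. In partner B, C4 bears the sulfur with its methyl group, and C2 bears a methyl group of its own. Two bonds form, C5-C4 and C3-C2, and C4-C2 drops to a single bond while C5-N7 drops from a triple to a double bond. The product is a five-membered ring holding one carbon-nitrogen double bond.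

Now the forecaster's thinking. The forecaster reasoned that partner A would be a strongly nucleophilic dipole with a high filled orbital on C3. It reasoned that sulfur should feed the double bond of partner B. The forecaster judged that the two partners would be poorly matched as donor and acceptor. The forecaster thought that C3 should still lead and that its bond to C2 should form first. It expected C5 to follow with a longer contact to C4. Both contacts should stay distant from their final lengths, and the forecaster concluded that the transition state would be early. It reasoned that the free energy barrier would have to pay an electronic part and also the entropy lost when two molecules come together.

Hold those expectations in mind while we open the calculation, one question at a time. Start with the path itself. The path runs in one stage, and its saddle point carries a single imaginary frequency of 368i cm-1.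

Next, the two contacts, beginning at the methylene end of partner A. The optimised structure has C3-C2 at 2.53 Å at the transition state. The forecast of 2.15 Å for C3-C2 came out 0.38 Å too short.

Now go to the other end of the dipole, where the saddle point has C5-C4 at 2.38 Å. The forecast of 2.40 Å for C5-C4 came out 0.02 Å too long, which counts as a hit. But the guess that C5-C4 would be the longer contact did not hold.

For scale, look at the finished ring, with C5-C4 at 1.52 Å at the product end of the path and C3-C2 at 1.55 Å.

How far have the bonds come at the saddle point? Before we answer, a word on terms: bond orders are Wiberg bond orders in the IAO basis and charges are IAO charges, at B3LYP-D3(BJ)/def2-SVP. The forming bonds pair a C5-C4 bond order of 0.23 at the transition state with a C3-C2 bond order of 0.24. Inside the partners stand a C4-C2 bond order of 1.64 and a C3-N7 bond order of 1.42. The two forming bonds have made 24% of their change in bond order on average, and C3-C2 and C5-C4 are about equally far along at the transition state. The blind forecast that the transition state would be early holds: the saddle point is early.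

Now look between the partners: partner A has given up 0.10 e of charge at the transition state, and partner B has taken up 0.10 e of charge at the transition state. Among the frontier orbitals, the gap from the HOMO of partner A to the LUMO of partner B at B3LYP-D3(BJ)/def2-SVP, 5.8 eV, is larger than the gap from the HOMO of partner B to the LUMO of partner A at B3LYP-D3(BJ)/def2-SVP, 5.5 eV.

That leaves the energies, and first their convention: unless something else is named, an energy here is a free energy (low modes after Grimme, 1 atm) at ωB97M-V/def2-TZVP on geometries from B3LYP-D3(BJ)/def2-SVP in the gas phase and a barrier is counted from the separated molecules. Reaching the saddle point costs each partner a change of shape, and the electronic distortion energy of partner A at B3LYP-D3(BJ)/def2-SVP in the gas phase, 12.0 kcal/mol, is larger than that of partner B, 6.6 kcal/mol. Against that cost stands an electronic interaction energy of -12.7 kcal/mol between the two distorted partners at the transition state at B3LYP-D3(BJ)/def2-SVP in the gas phase. Between the two ends of the step lies a reaction energy that comes to -57.3 kcal/mol in free energy (low modes after Grimme, 1 atm) between the separate, relaxed molecules of the two sides at ωB97M-V/def2-TZVP//B3LYP-D3(BJ)/def2-SVP in the gas phase.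

Now the climb itself. The calculation gives a 5.8 kcal/mol barrier in electronic energy above the separated molecules at B3LYP-D3(BJ)/def2-SVP in the gas phase. The same saddle point comes with a 22.6 kcal/mol barrier in free energy (low modes after Grimme, 1 atm) above the separated molecules at ωB97M-V/def2-TZVP//B3LYP-D3(BJ)/def2-SVP in the gas phase. The blind forecast of 18.0 kcal/mol for the barrier in free energy (low modes after Grimme, 1 atm) above the separated molecules at ωB97M-V/def2-TZVP//B3LYP-D3(BJ)/def2-SVP in the gas phase came out 4.6 kcal/mol too low.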